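Which atoms become bonded to which in the step `FC(F)(F)[C:3]#[N+:7][S-:4].CC[C:1]#[C:6]C(=O)OC>>CC[c:1]1[s:4][n:7][c:3](C(F)(F)F)[c:6]1C(=O)OC`, and what stands on each of them?

On the left, the trifluoromethyl group sits on C3 of `FC(F)(F)[C:3]#[N+:7][S-:4]`, and C3 is bonded to N7, which carries S4 as the end of a chain of three atoms. In `CC[C:1]#[C:6]C(=O)OC`, an ethyl group sits on C1 and a methyl ester group sits on C6, bound through its carbonyl carbon.

The step drawn here, read from left to right, is a 1,3-dipolar cycloaddition of a nitrile sulfide to an alkyne.

The nitrile sulfide is drawn with a triple bond C3-N7, a formal positive charge on N7 and a formal negative charge on S4. The alkyne has its triple bond between C1 and C6, and neither of these two carbons bears a hydrogen.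

The right side is one molecule, `CC[c:1]1[s:4][n:7][c:3](C(F)(F)F)[c:6]1C(=O)OC`. It contains a five-membered ring of one sulfur, one nitrogen and three carbons, and it carries no formal charge. The nitrile sulfide brings three of these ring atoms and the alkyne brings two.

Two bonds form: C3-C6 joins the carbon end of the nitrile sulfide to the ester-bearing carbon of the alkyne, and S4-C1 joins the sulfur end to the ethyl-bearing carbon. None is drawn as breaking. C3-N7 and C6-C1 are triple on the left, and on the right each is a bond of the ring between the same two atoms. The ring atoms C1, C3 and C6 each bear one substituent, while S4 and N7 bear none.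

The energies are electronic, in the gas phase; the geometries come from B3LYP-D3(BJ)/def2-SVP and stay the same at both levels; reaction energies are differences between the separate, relaxed molecules of the two sides. This step's reaction energy reads -92.9 kcal/mol at B3LYP-D3(BJ)/def2-SVP and -88.6 kcal/mol at B3LYP-D3(BJ)/def2-TZVP, a shift of +4.3 kcal/mol. For this class (396 counted steps), the shift has its median at +3.0 kcal/mol; +1.8 kcal/mol to +4.3 kcal/mol holds eight of ten; this step is among those counted and lies at the upper end of that span. With a further step of this class in hand, the estimate of the reaction energy at B3LYP-D3(BJ)/def2-TZVP is the value at B3LYP-D3(BJ)/def2-SVP plus 3.0 kcal/mol, allowing 1.3 kcal/mol (how far that span reaches from its median); what the margin covers is the shift's spread among the counted steps, not the error of either level. For this step the rule yields -92.9 kcal/mol plus 3.0 kcal/mol, that is -89.9 kcal/mol, against -88.6 kcal/mol at B3LYP-D3(BJ)/def2-TZVP, 1.3 kcal/mol away, inside the margin. For steps much like this one the more reliable ωB97M-V/def2-TZVP puts the reaction energy about 12 kcal/mol lower than B3LYP-D3(BJ)/def2-TZVP does, which would make it about -101 kcal/mol for this step.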